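How large is the gap between the two channels by which `C[OH:4]` can cut the central carbon-carbon bond of `[H]/N=[C:8](C)\[C:2](C)=N\[H]`?

What do the structures offer? In the second molecule, C2 and C8 are joined by a single bond. Each of these carbons carries a methyl group and a double bond to a nitrogen that bears one hydrogen. The alcohol brings O4, which holds a methyl group and H4. The channels differ in which carbon takes O4 and which takes H4.

What does each channel make and break? Channel 2 is drawn as `C[OH:4].[H]/N=[C:8](C)\[C:2](C)=N\[H]>>[H]/N=[C:2](\C)[O:4]C.[H]/N=[CH:8]/C`. Here H4-C8 forms and O4-C2 forms, while O4-H4 breaks and C8-C2 breaks. In its products, C2 carries O4 and C8 carries the former H4. Channel 1 is drawn as `C[OH:4].[H]/N=[C:8](C)\[C:2](C)=N\[H]>>[H]/N=[C:8](/C)[O:4]C.[H]/N=[CH:2]\C`. Here H4-C2 forms and O4-C8 forms, while O4-H4 breaks and C2-C8 breaks. In its products, C8 carries O4 and C2 carries the former H4. In both channels the reacting atoms form a ring of four atoms at the transition state: O4, H4 and the two carbons.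

Two questions are open. Does it make a difference to the barrier which carbon takes O4? And do the two saddle points differ in how far the four bonds have come?

What are the four distances in channel 2? The optimised structure has 1.50 Å for H4-C8 and 1.78 Å for O4-C2 and 1.14 Å for O4-H4 and 2.22 Å for C8-C2 at the transition state of channel 2. Bond orders are Wiberg bond orders in the IAO basis, at B3LYP-D3(BJ)/def2-SVP on the data set's geometries. How far has each bond come in this channel? For the two new bonds: H4-C8 has made 34% of its change in bond order at the transition state of channel 2, and O4-C2 has made 47% of its change in bond order. For the two bonds that break: O4-H4 has made 47% of its change in bond order, and C8-C2 has made 70% of its change in bond order.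

And in channel 1? Its saddle point shows 1.42 Å for H4-C2 and 1.97 Å for O4-C8 and 1.18 Å for O4-H4 and 2.27 Å for C2-C8 at the transition state of channel 1. For the two new bonds: H4-C2 has made 41% of its change in bond order, and O4-C8 has made 35% of its change in bond order. For the two bonds that break: O4-H4 has made 50% of its change in bond order, and C2-C8 has made 74% of its change in bond order.

Both saddle points now need a height, and for that the energies must be defined: unless something else is named, an energy here is an electronic energy at B3LYP-D3/TZVP in the gas phase, and a barrier is counted from the separate reactants, each as the data set optimised it on its own. The energies are the RGD1 data set's own, at B3LYP-D3/TZVP; the set assigned each saddle point to its reaction with a trained classifier and reports no path followed from any of them at a DFT level; bond orders and charges are ours, at B3LYP-D3(BJ)/def2-SVP on the data set's geometries.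

What barrier does each channel have? In the calculation, going from channel 1 to channel 2 raises the barrier in electronic energy at B3LYP-D3/TZVP in the gas phase (above the separate reactants, each as the data set optimised it on its own) by 2.3 kcal/mol, from 71.6 kcal/mol to 73.9 kcal/mol. No winner is named among these channels: the data set holds further channels from this reactant that are not told here.

What about the two sides of each reaction? In the computed energies, the reaction energy in electronic energy at B3LYP-D3/TZVP in the gas phase (between the molecules of the two sides, each as the data set optimised it on its own) on channel 1, -3.4 kcal/mol, and that on channel 2, -3.4 kcal/mol, are about the same.

What remains is to set the two saddle points side by side. Where does each stand between reactants and products? The transition state is central in both channels.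

One bond that breaks in both channels is O4-H4. Does its distance differ between the two saddle points? O4-H4 at the transition state of channel 2, 1.14 Å, is shorter than that bond at the transition state of channel 1, 1.18 Å. And its share of the change in bond order? The share of its change in bond order that O4-H4 has made at the transition state of channel 1, 50%, and that at the transition state of channel 2, 47%, are about the same.

How do the four bonds stand within each channel? For channel 2, set against the carbon-carbon bond that breaks: C8-C2 is further along than H4-C8 at the transition state of channel 2, at the transition state of channel 2, O4-C2 is less advanced than C8-C2, and at the transition state of channel 2, C8-C2 is further along than O4-H4. For the pair of bonds at O4: at the transition state of channel 2, O4-H4 and O4-C2 are about equally far along. The same question goes to channel 1: at the transition state of channel 1, H4-C2 is less advanced than C2-C8, at the transition state of channel 1, C2-C8 is further along than O4-C8, and at the transition state of channel 1, O4-H4 is less advanced than C2-C8.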